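How high is the barrier for this hydrogen move, and which of the many quoted numbers deserves the name? Start with the drawing, `C/C=C/[CH:6]=[CH:8]\[CH:1]=[CH:2]/[CH2:4]C(F)(F)F>>C/C=C/[CH2:6]/[CH:8]=[CH:1]\[CH:2]=[CH:4]\C(F)(F)F`. C4 carries the trifluoromethyl group and the hydrogen H4, and it is joined to C2 of the chain. C6 stands at the other end of that chain, and it is bonded to a two-carbon alkene unit that ends in a methyl group. H4 leaves C4 and lands on C6, so H4-C4 breaks and H4-C6 forms. The bonds C2-C1 and C8-C6, drawn double on the left, drop to single bonds on the right. C4-C2 and C1-C8 rise to double bonds.

As drawn, from left to right, this step is a [1,5]-sigmatropic hydrogen shift.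

Before any calculation, here is how the forecaster approached the height of the barrier. The forecaster reasoned that the trifluoromethyl group on C4 would weaken and polarise the H4-C4 bond, and that this should ease the transfer. The forecaster argued that the transition state would partly break the conjugation of the triene, and that this would raise the cost. The forecaster expected the two effects to cancel roughly. For the overall energy change, the forecaster reasoned that the step would lose one conjugative interaction. The forecaster judged that a double bond on the carbon next to the trifluoromethyl group would offer no compensation, so the step should lie uphill.

Now we need a convention for the numbers: unless something else is named, an energy here is an electronic energy at ωB97M-V/def2-TZVP on geometries from B3LYP-D3(BJ)/def2-SVP in the gas phase, and a barrier is counted from the reactant at its lowest located minimum. Counted that way, the step has a barrier in electronic energy above the reactant at its lowest located minimum at ωB97M-V/def2-TZVP//B3LYP-D3(BJ)/def2-SVP in the gas phase that comes to 43.0 kcal/mol. The blind forecast of 37.0 kcal/mol for the barrier in electronic energy above the reactant at its lowest located minimum at ωB97M-V/def2-TZVP//B3LYP-D3(BJ)/def2-SVP in the gas phase lies 6.0 kcal/mol under the calculated value.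

Now keep the same saddle point and change the kind of energy, one term at a time. Zero-point energy is the vibrational energy a molecule keeps even in its lowest state. With that term included, the step has a barrier in electronic energy with zero-point energy above the reactant at its lowest located minimum at ωB97M-V/def2-TZVP//B3LYP-D3(BJ)/def2-SVP in the gas phase that comes to 39.5 kcal/mol. Passing to enthalpy, the calculation arrives at a barrier in enthalpy above the reactant at its lowest located minimum at ωB97M-V/def2-TZVP//B3LYP-D3(BJ)/def2-SVP in the gas phase that comes to 39.0 kcal/mol. The next stop is a barrier in free energy (harmonic, 1 atm) above the reactant at its lowest located minimum at ωB97M-V/def2-TZVP//B3LYP-D3(BJ)/def2-SVP in the gas phase that comes to 40.6 kcal/mol. Treating the low modes after Grimme brings us to a barrier in free energy (low modes after Grimme, 1 atm) above the reactant at its lowest located minimum at ωB97M-V/def2-TZVP//B3LYP-D3(BJ)/def2-SVP in the gas phase that comes to 40.2 kcal/mol. The remaining choice is the standard state, and the harmonic treatment there has a barrier in free energy (harmonic, 1 M) above the reactant at its lowest located minimum at ωB97M-V/def2-TZVP//B3LYP-D3(BJ)/def2-SVP in the gas phase that comes to 40.6 kcal/mol. The Grimme treatment there has a barrier in free energy (low modes after Grimme, 1 M) above the reactant at its lowest located minimum at ωB97M-V/def2-TZVP//B3LYP-D3(BJ)/def2-SVP in the gas phase that comes to 40.2 kcal/mol.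

So much for the climb; now for where the step leads. The path ends with a 2.3 kcal/mol reaction energy in electronic energy between the minima at the two ends of the path at ωB97M-V/def2-TZVP//B3LYP-D3(BJ)/def2-SVP in the gas phase. The two ends also show a 3.8 kcal/mol reaction energy in electronic energy between the minima at the two ends of the path at B3LYP-D3(BJ)/def2-SVP in the gas phase. The calculation also has a 5.6 kcal/mol reaction energy in electronic energy between the separate, relaxed molecules of the two sides at ωB97M-V/def2-TZVP//B3LYP-D3(BJ)/def2-SVP in the gas phase. The blind forecast of 4.0 kcal/mol for the reaction energy in electronic energy between the separate, relaxed molecules of the two sides at ωB97M-V/def2-TZVP//B3LYP-D3(BJ)/def2-SVP in the gas phase lies 1.6 kcal/mol under the calculated value and counts as a hit.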